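`C/[N:9]=[N+:5](\C)[N-:2]c1ccccc1F.Cl[C:4]#[CH:1]>>C[N:9]1[N:5](C)[N:2](c2ccccc2F)[CH:1]=[C:4]1Cl`

`C/[N:9]=[N+:5](\C)[N-:2]c1c(F)c(F)c(F)c(F)c1F.Cl[C:4]#[CH:1]>>C[N:9]1[N:5](C)[N:2](c2c(F)c(F)c(F)c(F)c2F)[CH:1]=[C:4]1Cl`

Taken from left to right as drawn, the one reaction is a 1,3-dipolar cycloaddition of an azimine to an alkyne and so is the other.

The two reactions differ in a single group: the group on N2 is 2-fluorophenyl in the 2-fluorophenyl member and pentafluorophenyl in the pentafluorophenyl member. The left-hand side of each member holds two separate molecules. One is the azimine, an open chain N9-N5-N2 with a methyl group on N9 and another on N5, a double bond between N9 and N5, a positive formal charge on N5 and a negative formal charge on N2. The other is an alkyne, with a triple bond between C4 and C1, chlorine on C4 and hydrogen on C1. The right-hand side of each member is one molecule, a ring of five atoms running N9, N5, N2, C1, C4. Two bonds form: N9-C4 closes the ring at one end of the chain and N2-C1 at the other. N9-N5 drops to a single bond, C4-C1 drops to a double bond, and the drawing of the right-hand side carries no formal charges. No connection between atoms is lost. The changed group stands on N2 on both sides, on one of the atoms whose bonds change, and is joined to it through a ring carbon. In the 2-fluorophenyl member one fluorine sits on a ring carbon next to that carbon; in the pentafluorophenyl member all five other ring carbons carry fluorine.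

The same structures, those optimised at B3LYP-D3(BJ)/def2-SVP, are used at both levels; the four reaction energies are electronic energies, computed for the gas phase; reaction energies are ranked with their signs, the more negative being the lower, and not ranked at 1.0 kcal/mol or less apart; right-hand side less left-hand side, taken between the separate, relaxed molecules of the two sides: that is either member's reaction energy.

The 2-fluorophenyl member's reaction energy at B3LYP/def2-SVP amounts to -55.9 kcal/mol, the pentafluorophenyl member's to -51.1 kcal/mol: the 2-fluorophenyl member is lower in reaction energy by 4.8 kcal/mol.

At B3LYP-D3(BJ)/def2-SVP the 2-fluorophenyl member shows a reaction energy of -63.5 kcal/mol, the pentafluorophenyl member one of -59.1 kcal/mol: a difference of 4.4 kcal/mol, and the 2-fluorophenyl member lies lower.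

Subtracting the 2-fluorophenyl member's reaction energy from the pentafluorophenyl member's gives the energy of a formal exchange: the pentafluorophenyl member's reaction forwards, the 2-fluorophenyl member's backwards.

The shifts from B3LYP/def2-SVP to B3LYP-D3(BJ)/def2-SVP are -7.6 kcal/mol (the 2-fluorophenyl member) and -8.0 kcal/mol (the pentafluorophenyl member); that takes the difference from +4.8 kcal/mol to +4.4 kcal/mol: a change of 0.4 kcal/mol.

In this class, where 570 pairs of 377 reactions are counted, signs aside, the median is 8.0 kcal/mol for a reaction energy's shift and 0.4 kcal/mol for a difference's change, and 0.9 kcal/mol bounds the change in eight pairs out of ten; of 460 pairs with a lower member at B3LYP/def2-SVP, that member is still the lower at B3LYP-D3(BJ)/def2-SVP in 424, the other one in none, and the call is too close in 36; this pair is part of that count.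

If the pair is a new one of this class, take the difference as it stands at B3LYP/def2-SVP and use that value at B3LYP-D3(BJ)/def2-SVP: eight pairs out of ten stay within 0.9 kcal/mol; the ranking is kept in 424 of 460 ranked pairs; single reaction energies are shifted at least twice as much, 8.0 kcal/mol against 0.4 kcal/mol in the median; agreement between the two settings is counted; the accuracy of either level is a separate matter.

This pair's own difference changes by 0.4 kcal/mol between the two settings, within the rule's 0.9 kcal/mol; the ranking is the same both times: the 2-fluorophenyl member lies lower at B3LYP/def2-SVP and at B3LYP-D3(BJ)/def2-SVP.

How often such an estimate holds was counted on some computed cases of the class; for further cases it may hold less often.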